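How much does the barrier of this step depend on the kind of calculation, and what should I allow for on a next step like it?

Start with the groups on the reacting atoms in `C[C@@H:5](c1ncco1)[OH:1].C/[CH:3]=[N:6]/C>>C[C:5](c1ncco1)=[O:1].C[CH2:3][NH:6]C`: C5 carries a methyl group, an oxazole ring joined through the ring carbon between its oxygen and its nitrogen, the oxygen O1 and the hydrogen H5, while C3 carries a methyl group and one hydrogen besides its double bond to N6, which carries a methyl group of its own.

As drawn, from left to right, this step is an uncatalysed transfer of two hydrogens from an alcohol to an imine.

Take the alcohol. C5 is bonded to O1, so the two hydrogens on offer, H5 on carbon and H1 on oxygen, sit on neighbouring atoms. C5 is a stereocentre as drawn. The five-membered ring holds one oxygen and one nitrogen, and its bonds stay as drawn on both sides of the arrow.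

Now the imine. C3 and N6 are the two ends of its double bond, and each end takes one hydrogen. H5 passes from C5 to C3: H5-C5 breaks and the new bond H5-C3 forms. H1 passes from O1 to N6: O1-H1 breaks and the new bond H1-N6 forms. Between the heavy atoms, C5-O1 rises to a double bond and C3-N6 drops to a single bond.

The products are the ketone `C[C:5](=[O:1])c1ncco1`, in which C5 bears no hydrogen and the stereocentre is gone, and the secondary amine `C[CH2:3][NH:6]C`, in which C3 bears two hydrogens and N6 bears one.

The geometries come from B3LYP-D3(BJ)/def2-SVP; the barriers, electronic energies in the gas phase, count from the separated molecules. Between B3LYP-D3(BJ)/def2-SVP and ωB97M-V/def2-TZVP this step's barrier moves by +10.8 kcal/mol: from 18.4 kcal/mol to 29.2 kcal/mol. Its class, 92 steps computed alike, has a median of +10.8 kcal/mol for that change, with eight of ten from +10.2 kcal/mol to +11.9 kcal/mol: this step lies inside that span. The barrier at B3LYP-D3(BJ)/def2-SVP with the class's median added came within 1.1 kcal/mol of the barrier at ωB97M-V/def2-TZVP in eight of ten or more of these steps: allow for as much on a next step of the class. On this step itself 18.4 kcal/mol with the median added gives 29.2 kcal/mol, 0.0 kcal/mol from the 29.2 kcal/mol at ωB97M-V/def2-TZVP: within that allowance; with nothing added the two barriers lie 10.8 kcal/mol apart; this step is one of the 92 steps counted.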